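`C[C:4]#[N+:3][S-:6].c1coc([C:1]2=[CH:8]CCC2)n1>>C[C:4]1=[N:3][S:6][C@@H:8]2CCC[C@:1]12c1ncco1`

`[CH:4]#[N+:3][S-:6].c1coc([C:1]2=[CH:8]CCC2)n1>>c1coc([C@@:1]23CCC[C@@H:8]2[S:6][N:3]=[CH:4]3)n1`

The two reactions drawn here belong to one class: read from left to right, each is a 1,3-dipolar cycloaddition of a nitrile sulfide to an alkene.

The methyl member and the hydrogen member differ at one place: the group on C4 of the nitrile sulfide, a methyl group in the methyl member and a hydrogen atom in the hydrogen member. In each nitrile sulfide the chain of atoms runs C4, N3, S6, with a triple bond C4-N3, a formal positive charge on N3 and a formal negative charge on S6. The alkene is the same in both members: a cyclopentene whose double bond C1-C8 carries, on C1, an oxazole ring attached through the ring carbon between its oxygen and its nitrogen, while C8 bears a hydrogen atom. Two bonds form, C4-C1 and S6-C8, and none breaks outright. In the same step C1-C8 drops to a single bond, and C4-N3, drawn triple in the nitrile sulfide, is drawn double in the product. The changed group sits directly on a reacting atom: C4 is one end of the new bond C4-C1. Each product is a fused bicyclic compound, in which a new five-membered ring of C4, N3, S6, C8 and C1 shares C1-C8 with the carbocycle, and C1 and C8 are stereocentres.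

No structure is optimised anew for either level: the geometries are those of B3LYP-D3(BJ)/def2-SVP; which barrier is the lower is said only for gaps over 1.0 kcal/mol; the kind of energy and the medium stay the same throughout: electronic energy, in the gas phase; the two barriers have the same kind of zero: the separated molecules. The methyl member's barrier stands at 13.8 kcal/mol and the hydrogen member's at 12.8 kcal/mol at B3LYP/def2-SVP; at 1.0 kcal/mol apart the two are too close to call. At B3LYP-D3(BJ)/def2-SVP, the methyl member has a barrier of 2.3 kcal/mol and the hydrogen member one of 3.6 kcal/mol, a gap of 1.3 kcal/mol with the methyl member as the lower. The change from B3LYP/def2-SVP to B3LYP-D3(BJ)/def2-SVP moves the methyl member's barrier by -11.5 kcal/mol and the hydrogen member's by -9.2 kcal/mol; with its sign, as the hydrogen member's barrier less the methyl member's, the gap reads -1.0 kcal/mol and then +1.3 kcal/mol: a move of 2.3 kcal/mol. Across 522 counted pairs of 364 reactions in this class, a barrier's move has a median size of 9.3 kcal/mol, a gap's move one of 0.6 kcal/mol, and eight of ten gaps move by no more than 1.8 kcal/mol; among the 317 pairs with a called gap at B3LYP/def2-SVP the order is the same at B3LYP-D3(BJ)/def2-SVP for 227, the other way round for 8 and too close to call for 82; this pair is among those counted. When a further pair of the class is taken up, take the gap at B3LYP/def2-SVP as the estimate of the gap at B3LYP-D3(BJ)/def2-SVP, usually to within 1.8 kcal/mol; the barriers themselves move at least twice as far: 9.3 kcal/mol in the median against 0.6 kcal/mol; what is counted is what the change of level does to a pair's gap, not the error of either level. With 2.3 kcal/mol, the move of this pair's gap lies beyond the allowance of 1.8 kcal/mol; at B3LYP/def2-SVP the two are too close to call; at B3LYP-D3(BJ)/def2-SVP the methyl member has the lower barrier.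

How often such an estimate holds was counted on some computed cases of the class; for further cases it may hold less often.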